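In `CO[C:3]1=[CH:1]C[CH:5]=[CH:9]1.FC[CH:2]=[O:6]>>CO[C:3]1=[CH:9][C@@H:5]2C[C@H:1]1[O:6][C@@H:2]2CF` two bonds have to be made, C5-C2 and C1-O6. No link between two atoms is cut in the drawing; what goes is double-bond character. Along the way C3-C1 drops to a single bond, C5-C9 drops to a single bond, C2-O6 drops to a single bond, and C9-C3 rises to a double bond.

The ring of `CO[C:3]1=[CH:1]C[CH:5]=[CH:9]1` has five atoms: C3, C1, C5, C9 and the methylene carbon between C1 and C5. C3 carries the methoxy group. That methylene carbon takes no new bond and ends as a one-carbon bridge. In `[O:6]=[CH:2]CF`, C2 carries the fluoromethyl group. At the transition state the reacting atoms form a ring of six atoms, and its shape is endo.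

As drawn, from left to right, this step is a hetero-Diels-Alder reaction of a diene with a heterodienophile.

How high is the saddle point that joins these structures? From which starting point is that height taken? What happens to it when the geometries stay as they are and only the level of theory changes? And where does the step lead?

The question of height comes up at once, and it needs a convention. The level is ωB97M-V/def2-TZVP//B3LYP-D3(BJ)/def2-SVP in the gas phase, the energies are given in electronic energy and a barrier is counted from the separated molecules, unless something else is named. For this saddle point the calculation gives a 19.6 kcal/mol barrier at ωB97M-V/def2-TZVP//B3LYP-D3(BJ)/def2-SVP in the gas phase, in electronic energy, above the separated molecules.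

The two partners also form a complex, a minimum at the reactant end of the path, and that minimum is a starting point of its own. The same saddle point then carries a 25.2 kcal/mol barrier at ωB97M-V/def2-TZVP//B3LYP-D3(BJ)/def2-SVP in the gas phase, in electronic energy, above the complex of the two partners.

The separated molecules and the complex are two zeros for one saddle point. How far apart do they lie where the geometries themselves were optimised?

Counted from the complex of the two partners the barrier in electronic energy at B3LYP-D3(BJ)/def2-SVP in the gas phase is 8.2 kcal/mol higher than counted from the separated molecules. One caution: in a basis of this size each partner borrows the other's basis functions once the two are close, which lowers the complex and the transition state by a few kcal/mol against the separated molecules (basis-set superposition).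

Now the geometries stay and the method changes. With the saddle point and the minima on both sides kept as optimised at B3LYP-D3(BJ)/def2-SVP, the barrier in electronic energy above the separated molecules in the gas phase comes to 14.7 kcal/mol at B3LYP-D3(BJ)/def2-SVP, 18.7 kcal/mol at M06-2X/6-311+G(d,p), 16.0 kcal/mol at M06-2X/6-31G(d) and 19.6 kcal/mol at ωB97M-V/def2-TZVP.

Each shift can also be taken on its own. With B3LYP-D3(BJ)/def2-SVP as the reference, M06-2X/6-31G(d)//B3LYP-D3(BJ)/def2-SVP gives a barrier, counted from the separated molecules, that is 1.3 kcal/mol higher, in electronic energy in the gas phase. With B3LYP-D3(BJ)/def2-SVP as the reference, M06-2X/6-311+G(d,p)//B3LYP-D3(BJ)/def2-SVP gives a barrier, counted from the separated molecules, that is 4.0 kcal/mol higher, in electronic energy in the gas phase.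

What lies at the end of the path, at `COC1=C[C@@H]2C[C@H]1O[C@@H]2CF`?

The step has a -2.2 kcal/mol reaction energy at B3LYP-D3(BJ)/def2-SVP in the gas phase, in electronic energy, between the minima at the two ends of the path.

It also has a -5.8 kcal/mol reaction energy at ωB97M-V/def2-TZVP//B3LYP-D3(BJ)/def2-SVP in the gas phase, in electronic energy, between the minima at the two ends of the path.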